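`CO[C:7]1=[C:3](C)[C@H:11]2[C:6](=O)[O:10][C@@H:8]1[C:9](C(F)(F)F)=[CH:5]2>>O=[C:6]=[O:10].CO[c:7]1[cH:8][c:9](C(F)(F)F)[cH:5][cH:11][c:3]1C`

`CO[C:9]1=[CH:5][C@@H:11]2[C:6](=O)[O:10][C@H:8]1[C:7](OC)=[C:3]2C>>CO[c:9]1[cH:5][cH:11][c:3](C)[c:7](OC)[cH:8]1.O=[C:6]=[O:10]`

The two reactions shown share their class: either one, taken from left to right as drawn, is a retro-Diels-Alder loss of carbon dioxide from the bicyclic adduct of a 2-pyrone and an alkyne.

Common to the trifluoromethyl member and the methoxy member are a methyl group on C3, a methoxy group on C7 and the whole set of bond changes. On the left-hand side of each reaction stands one bicyclic molecule: a six-membered carbon ring spanned by a bridge of one carbon and one oxygen. The ring atoms are C3, C7, C8, C9, C5 and C11; the bridge joins C11 through C6 and O10 to C8, and C6 also carries a carbonyl oxygen. On the right-hand side stand two molecules: carbon dioxide, made up of C6, O10 and the carbonyl oxygen, and a benzene ring made up of the six ring carbons. Two bonds are gone on the right-hand side, C11-C6 and C8-O10. O10-C6, single on the left-hand side, rises to a double bond. C11-C5, C11-C3, C9-C8 and C8-C7, single on the left-hand side, gain double-bond character in the benzene ring, and the double bonds C3-C7 and C5-C9 become bonds of that ring. The one changed group stands on C9: a trifluoromethyl group in the trifluoromethyl member, a methoxy group in the methoxy member. On the left-hand side C9 is next to C8, an end of the broken C8-O10, and two bonds from C11 by way of C5. On the right-hand side the group stands on the same carbon, between C8 and C5.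

The same structures, those optimised in the gas phase, are used in both media; the level B3LYP-D3(BJ)/def2-SVP and electronic energy are common to the four reaction energies; a difference of 1.0 kcal/mol or less is too close to call; above that, the lower reaction energy is the more negative or less positive one; for both members the reaction energy is taken between the separate, relaxed molecules of the two sides, right-hand side less left-hand side.

The reaction energies in the gas phase are -49.9 kcal/mol (the trifluoromethyl member) and -48.5 kcal/mol (the methoxy member); the difference comes to 1.4 kcal/mol, and the lower value belongs to the trifluoromethyl member.

The trifluoromethyl member has a reaction energy of -47.1 kcal/mol in a conductor-like polarizable continuum model of acetonitrile, the methoxy member one of -45.4 kcal/mol; the two differ by 1.7 kcal/mol, with the trifluoromethyl member the lower.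

The difference, the methoxy member's reaction energy less the trifluoromethyl member's, is what a formal exchange would cost or give: the methoxy member's reaction forwards together with the trifluoromethyl member's backwards.

From the gas phase to the conductor-like model of acetonitrile, +2.8 kcal/mol is the shift of the trifluoromethyl member's reaction energy and +3.1 kcal/mol that of the methoxy member's; the difference between the two changes by 0.3 kcal/mol, from +1.4 kcal/mol to +1.7 kcal/mol.

In this class, where 326 pairs of 245 reactions are counted, a pair's difference changes by a median of 0.3 kcal/mol, against 3.1 kcal/mol for a reaction energy alone, both as sizes; in eight pairs out of ten the change is 0.5 kcal/mol or less; a lower member is named in the gas phase in 247 pairs; in the conductor-like model of acetonitrile that member stays lower in 234, gives way in none, and the call is too close in 13; that count includes this pair.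

Looking ahead to the next pair of this class, take the difference in the conductor-like model of acetonitrile to be its value in the gas phase: within 0.5 kcal/mol of that value eight times out of ten; of the 247 ranked pairs the ranking survives in 234; single reaction energies are shifted at least twice as much, 3.1 kcal/mol against 0.3 kcal/mol in the median; what is measured is the change of medium, not the error of the continuum model.

Held against that rule, this pair's difference changes by 0.3 kcal/mol, within the rule's 0.5 kcal/mol; the ranking is the same both times: the trifluoromethyl member lies lower in the gas phase and in the conductor-like model of acetonitrile.

How often such an estimate holds was counted on some computed cases of the class; for further cases it may hold less often.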